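`Cl/[CH:6]=[CH:4]\[CH:5]=[CH2:3].FC(F)C[CH:2]=[O:8]`

Chlorine sits on C6 at one end of the diene, C3 at the other end is an unsubstituted methylene end, and the carbonyl carbon C2 carries a methylene group that leads on to a difluoromethyl group: `Cl/[CH:6]=[CH:4]\[CH:5]=[CH2:3].FC(F)C[CH:2]=[O:8]>>FC(F)C[C@@H:2]1[CH2:3][CH:5]=[CH:4][C@H:6](Cl)[O:8]1`. As drawn, from left to right, this step is a hetero-Diels-Alder reaction of a diene with a heterodienophile. The new bonds C3-C2 and C6-O8 close a six-membered ring. C5-C4 rises to a double bond, while C3-C5, C4-C6 and C2-O8 each drop to a single bond. The saddle point has the reacting atoms in a ring of six and is exo.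

The forecaster reasoned that the difluoromethyl group would pull electron density away from the carbonyl and make the aldehyde a somewhat better electrophile. It reasoned that chlorine would come close to the inner hydrogen on C3 in the reactive diene arrangement and that this would cost energy at the transition state. The forecaster judged aldehydes to be sluggish partners and expected a barrier above that of an all-carbon counterpart with an activated alkene. The forecaster reasoned that two pi bonds would be traded for two sigma bonds, one of them a strong carbon-oxygen bond. It argued that the sacrificed carbonyl pi bond should keep the drive moderate. It expected chlorine next to the ring oxygen to add some stabilisation. The forecaster concluded that the reaction should run clearly downhill without being dramatic.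

For the energies that follow, unless something else is named, barriers are counted from the separated molecules and given in electronic energy, in the gas phase, at ωB97M-V/def2-TZVP//B3LYP-D3(BJ)/def2-SVP. The calculation finds a 31.3 kcal/mol barrier at ωB97M-V/def2-TZVP//B3LYP-D3(BJ)/def2-SVP in the gas phase, in electronic energy, above the separated molecules. The blind forecast of 27.0 kcal/mol for the barrier in electronic energy above the separated molecules at ωB97M-V/def2-TZVP//B3LYP-D3(BJ)/def2-SVP in the gas phase turned out 4.3 kcal/mol too low.

Zero-point energy comes next, with a 33.5 kcal/mol barrier at ωB97M-V/def2-TZVP//B3LYP-D3(BJ)/def2-SVP in the gas phase, in electronic energy with zero-point energy, above the separated molecules. Enthalpy then stands at a 32.4 kcal/mol barrier at ωB97M-V/def2-TZVP//B3LYP-D3(BJ)/def2-SVP in the gas phase, in enthalpy, above the separated molecules. The free energy of activation is the difference in free energy between the transition state and the reactants, the quantity that enters a rate. The first free-energy figure is a 47.8 kcal/mol barrier at ωB97M-V/def2-TZVP//B3LYP-D3(BJ)/def2-SVP in the gas phase, in free energy (harmonic, 1 atm), above the separated molecules. Treating the low modes differently brings a 48.0 kcal/mol barrier at ωB97M-V/def2-TZVP//B3LYP-D3(BJ)/def2-SVP in the gas phase, in free energy (low modes after Grimme, 1 atm), above the separated molecules. Changing the standard state then leaves a 46.1 kcal/mol barrier at ωB97M-V/def2-TZVP//B3LYP-D3(BJ)/def2-SVP in the gas phase, in free energy (low modes after Grimme, 1 M), above the separated molecules.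

The count can also start from the pair already in contact, which gives a 31.6 kcal/mol barrier at ωB97M-V/def2-TZVP//B3LYP-D3(BJ)/def2-SVP in the gas phase, in electronic energy, above the complex of the two partners. With that same zero, the free-energy count stands at a 35.6 kcal/mol barrier at ωB97M-V/def2-TZVP//B3LYP-D3(BJ)/def2-SVP in the gas phase, in free energy (low modes after Grimme, 1 M), above the complex of the two partners.

The step leads to the dihydropyran ring of `FC(F)C[C@@H]1CC=C[C@H](Cl)O1`. The path ends at a reaction energy of -28.4 kcal/mol at ωB97M-V/def2-TZVP//B3LYP-D3(BJ)/def2-SVP in the gas phase, in electronic energy, between the minima at the two ends of the path. The geometry level shows a reaction energy of -27.3 kcal/mol at B3LYP-D3(BJ)/def2-SVP in the gas phase, in electronic energy, between the minima at the two ends of the path. The relaxed molecules show a reaction energy of -28.6 kcal/mol at ωB97M-V/def2-TZVP//B3LYP-D3(BJ)/def2-SVP in the gas phase, in electronic energy, between the separate, relaxed molecules of the two sides. The blind forecast of -19.0 kcal/mol for the reaction energy in electronic energy between the separate, relaxed molecules of the two sides at ωB97M-V/def2-TZVP//B3LYP-D3(BJ)/def2-SVP in the gas phase turned out 9.6 kcal/mol too high.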